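A: Start from the structures: `CC[C:4](=[O:1])[C@:3]([CH3:5])([O-:8])[OH:7]>>CC[C@:4]([O-:1])([C:3](=[O:8])[OH:7])[CH3:5]`. The forecaster pictured the alkoxide O8 on C3 as the driving group.

B: What can be read off the drawing itself?

A: C3 carries the hydroxyl O7, the alkoxide O8 and the methyl carbon C5. Its neighbour C4 is a ketone carbon with O1 and the ethyl chain. C5-C4 forms and C3-C5 breaks. On the right, C3 is the carbon of a carboxylic acid group, and C4 carries the alkoxide O1, the methyl carbon C5 and the ethyl chain. As drawn, from left to right, this step is a 1,2-shift of a carbon group in the hydroxide adduct of an aliphatic 1,2-diketone, the migration step of the benzilic acid rearrangement.

B: How did the forecaster move the electrons?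

A: The forecaster reasoned that a lone pair of O8 would push into the forming carbon-oxygen double bond. It reasoned that the methyl would slide with its bonding pair from C3 to C4. O1 would then take up the negative charge.

B: What would the saddle point look like, on that reasoning?

A: The forecaster pictured a three-centre arrangement, with C5 bridging C3 and C4 through two partial bonds of roughly similar length. The breaking bond should be stretched beyond a normal single bond and should remain unsevered. The forming bond should be somewhat longer still.

B: And the height of the climb?

A: The forecaster argued that a methyl has no pi system to support the bridging, so the climb should exceed that of an aryl shift. It reasoned that the alkoxide push and the pull toward a stable carboxylic acid should help the step along.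

B: Where on the path would such a structure stand?

A: It would stand near the middle, and the forecaster concluded that the transition state would be central.

B: Now the calculation. What kind of stationary point comes out?

A: The optimised structure has a single imaginary frequency of 423i cm-1. The path has a single stage.

B: Take the breaking bond.

A: The path opens with a C3-C5 distance of 1.54 Å at the reactant end of the path. The saddle point has a C3-C5 distance of 2.06 Å at the transition state, and the forecast of 1.95 Å for C3-C5 is 0.11 Å shorter than the calculated value and counts as a hit.

B: And the forming bond?

A: The path closes with a C5-C4 distance of 1.56 Å at the product end of the path. The saddle point has a C5-C4 distance of 2.17 Å at the transition state. The forecast of 2.05 Å for C5-C4 is 0.12 Å shorter than the calculated value and counts as a hit. C3-C5 at the transition state, 2.06 Å, is shorter than C5-C4, 2.17 Å.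

B: How does the atom motion divide between these two bonds?

A: In the mode that crosses the saddle, C3-C5 makes up 71% of the stretching of the two forming and breaking bonds in the imaginary mode, and C5-C4 makes up 29% of the stretching of the two forming and breaking bonds in the imaginary mode.

B: How far has the bonding come?

A: One definition is needed for that: by bond order is meant the Wiberg bond order in the IAO basis, by charge the IAO charge, at B3LYP-D3(BJ)/ma-def2-SVP (with p functions on hydrogen). The migrating carbon is bound by C3-C5 with a bond order of 0.39 at the transition state and C5-C4 with a bond order of 0.32. Two carbon-oxygen bonds stand beside them, O8-C3 with a bond order of 1.45 and C4-O1 with a bond order of 1.50. C3-C5 has covered 60% of the way to its product bond order, and C5-C4 has covered 34% of the way to its product bond order. The two forming and breaking bonds have made 47% of their change in bond order on average. At the transition state, C5-C4 is less advanced than C3-C5. The calculation assigns a synchronicity of 0.72 at the transition state. On the place of the saddle point along the path, the blind forecast that the transition state would be central holds: the transition state is central.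

B: That leaves the energies. What is the convention?

A: Unless something else is named, an energy here is a free energy (low modes after Grimme, 1 atm) at ωB97M-V/def2-TZVP on geometries from B3LYP-D3(BJ)/ma-def2-SVP (with p functions on hydrogen) in a conductor-like polarizable continuum model of water, and a barrier is counted from the reactant at its lowest located minimum; the geometries were optimised in that medium too. Between the two ends of the step stands a -5.1 kcal/mol reaction energy in free energy (low modes after Grimme, 1 atm) between the separate, relaxed molecules of the two sides at ωB97M-V/def2-TZVP//B3LYP-D3(BJ)/ma-def2-SVP (with p functions on hydrogen) in a conductor-like polarizable continuum model of water.

B: And how high is the climb?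

A: Between reactant and saddle point the calculation places a 22.1 kcal/mol barrier in free energy (low modes after Grimme, 1 atm) above the reactant at its lowest located minimum at ωB97M-V/def2-TZVP//B3LYP-D3(BJ)/ma-def2-SVP (with p functions on hydrogen) in a conductor-like polarizable continuum model of water. The blind forecast of 22.0 kcal/mol for the barrier in free energy (low modes after Grimme, 1 atm) above the reactant at its lowest located minimum at ωB97M-V/def2-TZVP//B3LYP-D3(BJ)/ma-def2-SVP (with p functions on hydrogen) in a conductor-like polarizable continuum model of water lies 0.1 kcal/mol under the calculated value and counts as a hit.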